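`F[C:3]F.C[SiH3:5]`

Notes to self on this one. At the reacting carbon, C3 in `F[C:3]F` carries two fluorine atoms and nothing else: a neutral, two-coordinate carbon. At the reacting silicon, Si5 in `C[SiH3:5]` carries a methyl group, two unnamed hydrogens and H5. The product side is a single molecule, `C[SiH2:5][CH:3](F)F`.

As drawn, from left to right, this step is an insertion of a singlet carbene into the Si-H bond of a hydrosilane.

The left side holds two molecules: difluorocarbene, with C3 as its only carbon, and methylsilane. The right side holds difluoromethyl(methyl)silane. C3-Si5 forms and C3-H5 forms, two new bonds, both at C3. Si5-H5 breaks, the one bond lost, as H5 passes from Si5 to C3. In the product C3 has four neighbours: two fluorine atoms, Si5 and the former H5. Si5 has C3 in the place of H5, beside the methyl group and two hydrogens.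

By reaction energy is meant the difference between the separate, relaxed molecules of the two sides; the comparison is of electronic energies in the gas phase; one set of geometries, optimised at B3LYP-D3(BJ)/def2-SVP, serves both levels. The reaction energy of this step is -60.0 kcal/mol at B3LYP-D3(BJ)/def2-SVP, -56.8 kcal/mol at ωB97M-V/def2-TZVP, a shift of +3.2 kcal/mol. Among the 39 steps counted for this class, the shift has its median at +2.9 kcal/mol; +1.6 kcal/mol to +3.8 kcal/mol holds eight of ten; among those counted, this step lies inside that span. On a further step of the class, the estimate of the reaction energy at ωB97M-V/def2-TZVP is the value at B3LYP-D3(BJ)/def2-SVP plus 2.9 kcal/mol; the margin is 1.3 kcal/mol, that span's farthest reach from its median; it is the shift's spread that the margin measures: how near either level comes to the true value is another matter. On this step: -60.0 kcal/mol plus 2.9 kcal/mol gives -57.1 kcal/mol; at ωB97M-V/def2-TZVP the calculation gives -56.8 kcal/mol, 0.3 kcal/mol away, inside the margin.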